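B: How high is the barrier to joining these two molecules?

A: Take the step as drawn: `[C:5](CCCCn1c2NC=NC[C@@H](c2nc1)O)(C)C(N)=O.[CH2:1]=[CH:8]C#N>>C(CCCn1c2c(nc1)[C@H](CN=CN2)O)[C@@:5](C(N)=O)([CH2:1][CH:8]C#N)C`.

B: Which bonds change?

A: One bond forms, C5-C1, and C1-C8 drops to a single bond. In the substrate, the radical centre C5 carries a methyl group, the amide group and a chain of four methylene groups that runs to a ring nitrogen. In the acrylonitrile, C1 is the methylene end of the alkene, and C8 bears the cyano group.

B: What do the product structures add?

A: In the product C5 has four carbon neighbours, and the radical centre is C8, next to the cyano group. The step is an attack of a carbon radical on an alkene that carries an acceptor group.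

B: How close do C5 and C1 come at the transition state, and how does that distance compare with the new bond?

A: The optimised structures give C5-C1 measuring 2.23 Å in the transition structure, beside a C5-C1 separation of 1.56 Å at the path's product end.

B: And what about the alkene bond across the three structures?

A: The calculation yields C1-C8 at 1.33 Å at the reactant end of the path, C1-C8 at 1.36 Å at the transition state and C1-C8 at 1.49 Å in the path's last minimum.

B: Now the energy. How high is it?

A: For the energies, barriers count from the partners' complex, as gas-phase electronic energy. A neural network potential named OrbMol v2 yielded the energies and coordinates. This step has a 10.5 kcal/mol barrier. Just one starting arrangement and conformer of the partners was followed.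

B: And where does the step finish?

A: The calculation puts it at a reaction energy of -15.1 kcal/mol, from one end of the path to the other. The potential approximates ωB97M-V in def2-TZVPD.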